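`C/N=C(/C)N[C:5](O)=[O:1].[H][H]`

C5-Ha, O1-Hb, Hb-Ha and C5-O1 are the bonds to watch in `C/N=C(/C)N[C:5](O)=[O:1].[H][H]>>C/N=C(/C)N[CH:5](O)[OH:1]`. In this step, as in every member of its class, a carbon-hydrogen bond forms, a hydrogen-oxygen bond forms, a hydrogen-hydrogen bond breaks and a carbon-oxygen double bond becomes a single bond; the members are steps that start from two molecules, all from a public data set and recomputed here. The sorting looks at the changing bonds and at which of them share an atom, at nothing beyond in the molecules; the members hold up to 9 non-hydrogen atoms.

What are the two molecules in front of you? One is molecular hydrogen, with Hb bonded to Ha and to nothing else. The other is a carbamic acid. Its carbonyl carbon is C5, double-bonded to O1, and C5 also carries a hydroxyl group and a nitrogen that bears one hydrogen. What lies beyond that nitrogen? It is joined to a carbon that carries a methyl group and stands in a carbon-nitrogen double bond, and the nitrogen of that double bond carries a second methyl group.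

Which hydrogen belongs to which reacting atom? Ha belongs to the carbon and Hb to the oxygen. C5-Ha forms, O1-Hb forms, Hb-Ha breaks, and C5-O1 drops to a single bond, all in the same step. What shape do the reacting atoms take at the saddle point? C5, O1, Hb and Ha form a ring of four atoms there. And what is new in the product? C5 now bears Ha as a fourth neighbour, and O1 has become a second hydroxyl oxygen on C5, holding Hb.

Both barriers count from the separated molecules, at B3LYP-D3(BJ)/def2-SVP, with geometries and harmonic frequencies of that level, as ideal gases at 298.15 K and 1 atm each; in this class two molecules meet at the saddle point. To reach a free energy of activation the electronic barrier is corrected for zero-point energy, for thermal enthalpy and, through minus the temperature times its change, for entropy. In free energy the barrier of this step reads 80.8 kcal/mol, in electronic energy 72.8 kcal/mol: they differ by the correction, +8.0 kcal/mol. By itself the entropy term is +8.4 kcal/mol: two molecules that moved freely are one unit at the saddle point, and that motion is now vibration. The class is counted over 44 steps: their median correction is +8.9 kcal/mol, and four in five of them fall between +8.0 kcal/mol and +10.2 kcal/mol; the step told here lies at the lower end of that range. Adding 8.9 kcal/mol to the electronic barrier of each of these steps gave the one in free energy to within 1.3 kcal/mol in at least four cases in five: the margin to keep. Applied here the rule yields 81.7 kcal/mol, the calculation 80.8 kcal/mol; that leaves 0.9 kcal/mol, which is inside the margin.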